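`Cl[c:7]1nc[cH:4][n:1][n:6]1.CCC(=O)C(C)(C)[C:8]#[CH:9]`

C7-C9 and C4-C8 have to form, C7-N6 and N1-C4 have to break: `Cl[c:7]1nc[cH:4][n:1][n:6]1.CCC(=O)C(C)(C)[C:8]#[CH:9]>>CCC(=O)C(C)(C)[c:8]1[cH:4]cn[c:7](Cl)[cH:9]1.[N:1]#[N:6]`. Take nothing on trust, and begin with the drawing. `Cl[c:7]1nc[cH:4][n:1][n:6]1` is a six-membered ring that carries a chlorine. The chlorine stands on C7, C4 is a ring carbon with a hydrogen, and N1 and N6 are neighbours. N6 is bonded to C7 and N1 to C4, and these are the two bonds that go. In `[CH:9]#[C:8]C(C)(C)C(=O)CC` C9 is the terminal alkyne carbon, and C8 carries a carbon with two methyl groups and the ketone. Each new bond joins a ring carbon to an alkyne carbon: C7 takes C9, and C4 takes C8. The ring of `CCC(=O)C(C)(C)[c:8]1[cH:4]cn[c:7](Cl)[cH:9]1` is six-membered as well. N1 and N6 leave as `N#N`, and C7 keeps its chlorine in `CCC(=O)C(C)(C)c1ccnc(Cl)c1`.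

As drawn, from left to right, this step is a Diels-Alder reaction of a triazine or pyridazine with an alkyne in which dinitrogen leaves in the same kinetic step. From the saddle point the path followed at this level leads down to the aromatic ring and dinitrogen and passes the bicyclic adduct's geometry without stopping at a minimum.

The drawing gives the atoms; the energies and the timing it leaves open. Unless something else is named, an energy here is an electronic energy at B3LYP-D3(BJ)/def2-SVP in the gas phase and a barrier is counted from the complex of the two partners. Bond orders are Wiberg bond orders in the IAO basis.

Where on the way does the transition state stand? The transition state lies at 16% of the stretch of the path in which the bonds change. How far have the changing bonds come there? Judged by how far the bond changes have come at the transition state, 21% on average (under 40% early, over 60% late), the transition state is early; the per cent of the stretch says where it lies on the way, which is another measure. Does C7-N6 stand apart from N1-C4 there? At the transition state, C7-N6 and N1-C4 are about equally far along. How far apart stand C7 and C9, and C4 and C8? 16% of the way along the stretch of the path in which the bonds change, the electronic energy at B3LYP-D3(BJ)/def2-SVP in the gas phase lies 27.4 kcal/mol above the complex of the two partners; C7-C9 measures 2.11 Å (bond order 0.37), C4-C8 measures 2.20 Å (0.34), C7-N6 measures 1.39 Å (1.20), N1-C4 measures 1.38 Å (1.26). And how high is the climb? The calculation finds a barrier that comes to 27.4 kcal/mol in electronic energy above the complex of the two partners at B3LYP-D3(BJ)/def2-SVP in the gas phase. Beside it stands a barrier that comes to 28.6 kcal/mol in electronic energy above the complex of the two partners at ωB97M-V/def2-TZVP//B3LYP-D3(BJ)/def2-SVP in the gas phase.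

Now the timing, which a sceptic checks pair by pair. Do C7-C9 and C4-C8 change one after the other? Along the path C7-C9 and C4-C8 change together. Where along the path does each of the two reach its midpoint? C7-C9 is half changed at 27% of the stretch of the path in which the bonds change, and C4-C8 is half changed at 30% of that stretch. Does C7-N6 wait for C7-C9? Along the path C7-N6 lags behind C7-C9. Does N1-C4 wait for C4-C8? Along the path N1-C4 lags behind C4-C8. Where do C7-N6 and N1-C4 reach their midpoints? C7-N6 is half changed at 65% of the stretch of the path in which the bonds change, and N1-C4 is half changed at 68% of that stretch. The path runs in two stages through a single transition state, with no minimum between them.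

How much of C7-N6 and N1-C4 still remains, and what holds C7 to C9 by then? 99% of the way along the stretch of the path in which the bonds change, the electronic energy at B3LYP-D3(BJ)/def2-SVP in the gas phase lies 62.6 kcal/mol below the complex of the two partners; C7-C9 measures 1.42 Å (bond order 1.30), C4-C8 measures 1.42 Å (1.31), C7-N6 measures 2.31 Å (0.08), N1-C4 measures 2.29 Å (0.09). From the point at 99% of that stretch the energy has 33.0 kcal/mol yet to fall to the minimum at the product end of the path. The path as a whole has a reaction energy that comes to -95.6 kcal/mol in electronic energy between the minima at the two ends of the path at B3LYP-D3(BJ)/def2-SVP in the gas phase.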